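`Cl[C:1]#[N+:5][O-:3].O=C1C=CC(=O)N1C[CH:7]=[CH2:9]`

The ring in which the bonds change at the transition state has five atoms, C1, N5, O3, C7 and C9, and you can find every one of them in the reaction as drawn: `Cl[C:1]#[N+:5][O-:3].O=C1C=CC(=O)N1C[CH:7]=[CH2:9]>>O=C1C=CC(=O)N1C[C@@H:7]1[O:3][N:5]=[C:1](Cl)[CH2:9]1`. Take the left partner. What is it? It is a nitrile oxide, a chain of chlorine, C1, N5 and O3: C1 carries the chlorine, C1-N5 is drawn as a triple bond, and the formal charges are plus on N5 and minus on O3.

Now the other partner. It holds two carbon-carbon double bonds, so you need to check which one reacts. One lies in the five-membered maleimide ring. The other belongs to the allyl group on the imide nitrogen, with C7 bonded to the methylene that links it to that nitrogen and C9 as the terminal methylene end. Which double bond do the labels pick? The allyl one: the maleimide ring reaches the product with its double bond intact.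

Which end goes where? Read the labels: C1 binds the terminal C9, and O3 binds C7, the carbon that bears the side chain. So two bonds form in this step, C1-C9 and O3-C7. C1-N5 drops to a double bond, and C9-C7 drops to a single bond. O3-N5 is drawn as a single bond on both sides of the arrow. The chlorine stays on C1, and the product carries no formal charges. Count round the product: O3, N5, C1, C9 and C7 make a five-membered ring, with a double bond between N5 and C1. C7 now carries four different groups, namely O3, C9, a hydrogen and the methylene leading to the imide nitrogen.

How high is the barrier for this step? Each number in a solvent rests on single points at the gas-phase geometries, in electronic energy at B3LYP-D3(BJ)/def2-SVP, and is set against the gas phase; the barrier is counted from the complex of the two partners; up to 0.5 kcal/mol counts as about the same. The calculation finds a barrier of 9.7 kcal/mol in the gas phase. The conductor-like model raises the barrier by 0.1 kcal/mol in acetonitrile and leaves it unchanged to the tenth of a kcal/mol in toluene: both count as about the same as in the gas phase. SMD lowers the barrier by 0.4 kcal/mol in acetonitrile and lowers it by 0.1 kcal/mol in toluene: both count as about the same as in the gas phase. Which of the two continuum models is used, the conductor-like one or SMD, moves the barrier by no more than 0.5 kcal/mol for either solvent. Charges are IAO charges. The labelled atoms are C1, the carbon bearing the chlorine, N5 and O3 of the nitrile oxide, and C7 and C9 of the allyl double bond; at them C1-C9 and O3-C7 form, C1-N5 drops to a double bond and C9-C7 drops to a single bond. The labelled atoms bear 0.21 e less charge, whatever its sign, at the transition state than at the reactant end of the path. Of every 100 steps computed alike whose labelled atoms bear over 0.10 e less charge, signs aside, at the transition state, acetonitrile in the conductor-like model lowers the barrier in 31, leaves it about the same in 38 and raises it in 31: this step is one of the 38 with about the same barrier; in SMD acetonitrile leaves this step's barrier about the same.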